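`C[Si](C)(C)C/[CH:4]=[CH:7]/[C:8](C)=[N+:3]=[N-:9]`

C4 carries a trimethylsilylmethyl group and one hydrogen. C7, its alkene partner, carries one hydrogen and nothing else. C8 carries a methyl group and the diazo unit, with N3 formally positive and N9, the terminal nitrogen, formally negative. Here is the step as drawn: `C[Si](C)(C)C/[CH:4]=[CH:7]/[C:8](C)=[N+:3]=[N-:9]>>C[Si](C)(C)C[C@H:4]1[CH:7]=[C:8](C)[N:3]=[N:9]1`. The step drawn here, read from left to right, is a 1,5-electrocyclisation of a vinyldiazo compound to a 3H-pyrazole.

Reading across the arrow, C4-N9 forms. C4-C7 drops to a single bond, C7-C8 rises to a double bond, and C8-N3 drops to a single bond. The product ring has five atoms, and C4 is now a saturated ring carbon that keeps its hydrogen and its silyl-bearing side chain.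

The saddle point and the minima on both sides were optimised at B3LYP-D3(BJ)/def2-SVP, and every other level here is a single point on those geometries. Three things are open. How high is the barrier at the geometry's own level? What does each single point give for this saddle point? How far does each of those values stand from the geometry's own?

For the energies, here the level is B3LYP-D3(BJ)/def2-SVP in the gas phase, energies are told in electronic energy and a barrier is measured from the reactant at its lowest located minimum, save where something else is named. The calculation finds a 23.0 kcal/mol barrier at B3LYP-D3(BJ)/def2-SVP in the gas phase, in electronic energy, above the reactant at its lowest located minimum for this step. The first single point gives a 27.2 kcal/mol barrier at M06-2X/def2-TZVP//B3LYP-D3(BJ)/def2-SVP in the gas phase, in electronic energy, above the reactant at its lowest located minimum. The second gives a 23.0 kcal/mol barrier at PBE0-D3(BJ)/def2-TZVP//B3LYP-D3(BJ)/def2-SVP in the gas phase, in electronic energy, above the reactant at its lowest located minimum. The third gives a 25.3 kcal/mol barrier at ωB97X-D/def2-TZVP//B3LYP-D3(BJ)/def2-SVP in the gas phase, in electronic energy, above the reactant at its lowest located minimum.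

Now the product end of the step, with the ring closed. The geometry's own level has a -7.5 kcal/mol reaction energy at B3LYP-D3(BJ)/def2-SVP in the gas phase, in electronic energy, between the reactant and the product, each at its lowest located minimum. The first single point has a -11.2 kcal/mol reaction energy at M06-2X/def2-TZVP//B3LYP-D3(BJ)/def2-SVP in the gas phase, in electronic energy, between the reactant and the product, each at its lowest located minimum. The second has a -12.1 kcal/mol reaction energy at PBE0-D3(BJ)/def2-TZVP//B3LYP-D3(BJ)/def2-SVP in the gas phase, in electronic energy, between the reactant and the product, each at its lowest located minimum. The third has a -12.6 kcal/mol reaction energy at ωB97X-D/def2-TZVP//B3LYP-D3(BJ)/def2-SVP in the gas phase, in electronic energy, between the reactant and the product, each at its lowest located minimum.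

Back to the barrier, to write down the shifts in the same order. For the first single point, set against B3LYP-D3(BJ)/def2-SVP, M06-2X/def2-TZVP//B3LYP-D3(BJ)/def2-SVP raises the barrier, counted from the reactant at its lowest located minimum, by 4.2 kcal/mol; both barriers are in electronic energy in the gas phase. For the second, set against B3LYP-D3(BJ)/def2-SVP, PBE0-D3(BJ)/def2-TZVP//B3LYP-D3(BJ)/def2-SVP moves the barrier, counted from the reactant at its lowest located minimum, by 0.0 kcal/mol: the two values count as about the same; both barriers are in electronic energy in the gas phase. And for the third, set against B3LYP-D3(BJ)/def2-SVP, ωB97X-D/def2-TZVP//B3LYP-D3(BJ)/def2-SVP raises the barrier, counted from the reactant at its lowest located minimum, by 2.3 kcal/mol; both barriers are in electronic energy in the gas phase.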